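Take the amine oxide `C[C:6](C(C(F)(F)F)C(F)(F)F)([CH3:8])[N+:1](C)(C)[O-:5]`. C6 carries a methyl group, C8, N1 and a carbon bearing two trifluoromethyl groups. N1 carries two methyl groups and O5, with a formal plus charge on N1 and a formal minus charge on O5. C8 is a methyl carbon, and H8 is one of its hydrogens.

The whole step as drawn is `C[C:6](C(C(F)(F)F)C(F)(F)F)([CH3:8])[N+:1](C)(C)[O-:5]>>C[C:6](C(C(F)(F)F)C(F)(F)F)=[CH2:8].C[N:1](C)[OH:5]`. On the right stand an alkene and a hydroxylamine. The H8-C8 bond breaks, the new H8-O5 bond forms and C6-N1 breaks, while C8-C6 rises to a double bond. The step drawn here, read from left to right, is a Cope elimination.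

From the structures alone, one would expect a moderate barrier. The forecaster reasoned that the groups packed around C6 and N1 would ease off as C6-N1 stretched. That should bring the barrier down somewhat. The forecaster expected a distinctly negative reaction energy, since two neutral molecules would replace a reactant with separated charges. The same easing around C6 should add to it.

To put a height on this, energies are given in electronic energy at ωB97M-V/def2-TZVP//B3LYP-D3(BJ)/def2-SVP in the gas phase and a barrier is counted from the reactant at its lowest located minimum, unless something else is named. The trip from the amine oxide to the saddle point costs a 16.6 kcal/mol barrier in electronic energy above the reactant at its lowest located minimum at ωB97M-V/def2-TZVP//B3LYP-D3(BJ)/def2-SVP in the gas phase. The blind forecast of 24.0 kcal/mol for the barrier in electronic energy above the reactant at its lowest located minimum at ωB97M-V/def2-TZVP//B3LYP-D3(BJ)/def2-SVP in the gas phase proved 7.4 kcal/mol too high.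

A chemist planning a reaction rarely stops at the bare electronic energy, so the next step is to go through the other kinds of energy. Zero-point energy comes in next, at a 13.0 kcal/mol barrier in electronic energy with zero-point energy above the reactant at its lowest located minimum at ωB97M-V/def2-TZVP//B3LYP-D3(BJ)/def2-SVP in the gas phase. Enthalpy comes with a 13.2 kcal/mol barrier in enthalpy above the reactant at its lowest located minimum at ωB97M-V/def2-TZVP//B3LYP-D3(BJ)/def2-SVP in the gas phase.

The free energy of activation is the gap in free energy between the reactant and the saddle point, the quantity that a rate constant depends on. The harmonic treatment gives a 12.3 kcal/mol barrier in free energy (harmonic, 1 atm) above the reactant at its lowest located minimum at ωB97M-V/def2-TZVP//B3LYP-D3(BJ)/def2-SVP in the gas phase. Treating the low modes differently brings a 12.6 kcal/mol barrier in free energy (low modes after Grimme, 1 atm) above the reactant at its lowest located minimum at ωB97M-V/def2-TZVP//B3LYP-D3(BJ)/def2-SVP in the gas phase. A change of standard state brings a 12.3 kcal/mol barrier in free energy (harmonic, 1 M) above the reactant at its lowest located minimum at ωB97M-V/def2-TZVP//B3LYP-D3(BJ)/def2-SVP in the gas phase. The low-mode version under that standard state is a 12.6 kcal/mol barrier in free energy (low modes after Grimme, 1 M) above the reactant at its lowest located minimum at ωB97M-V/def2-TZVP//B3LYP-D3(BJ)/def2-SVP in the gas phase.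

The count can also start somewhere else. Starting from the end of the path, the same saddle point has a 14.6 kcal/mol barrier in electronic energy above the minimum at the reactant end of the path at ωB97M-V/def2-TZVP//B3LYP-D3(BJ)/def2-SVP in the gas phase.

Where does the step lead? The path shows a -18.8 kcal/mol reaction energy in electronic energy between the minima at the two ends of the path at ωB97M-V/def2-TZVP//B3LYP-D3(BJ)/def2-SVP in the gas phase. The same ends show a -21.4 kcal/mol reaction energy in electronic energy between the minima at the two ends of the path at B3LYP-D3(BJ)/def2-SVP in the gas phase. The products show a -9.5 kcal/mol reaction energy in electronic energy between the separate, relaxed molecules of the two sides at ωB97M-V/def2-TZVP//B3LYP-D3(BJ)/def2-SVP in the gas phase. The blind forecast of -12.0 kcal/mol for the reaction energy in electronic energy between the separate, relaxed molecules of the two sides at ωB97M-V/def2-TZVP//B3LYP-D3(BJ)/def2-SVP in the gas phase proved 2.5 kcal/mol too low.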